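In `C/[C:5]([CH3:1])=[CH:7]/[CH:3]=[N:9]/C(F)(F)F>>C[C:5](=[CH2:1])/[CH:7]=[CH:3]\[NH:9]C(F)(F)F` the atoms that react lie along one open chain, which runs from the methyl carbon C1 through C5, C7 and C3 to the nitrogen N9. C5 carries C1, a second methyl group and the link to C7. C7 and C3 each carry one hydrogen, and N9 carries a trifluoromethyl group and no hydrogen. The reactant is an imine: C3-N9 is drawn double, C5-C7 is drawn double, and the single bond C7-C3 joins the two. H1 is one of the three hydrogens on C1. In the step drawn, this hydrogen passes from carbon to nitrogen, at the other end of the chain: H1-C1 breaks and H1-N9 forms. Along the chain the double bonds change places. C1-C5 rises to a double bond, and C1 is now a methylene end. C5-C7 drops to a single bond and C7-C3 rises to a double bond. C3-N9 drops to a single bond, and N9 now bears the former H1 beside its trifluoromethyl group, as the nitrogen of an amine.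

This reaction's class has a card (a summary in numbers, counted over reactions of one class), which rests on 38 reactions of our own computing; each is, as drawn, a [1,5] sigmatropic shift of hydrogen from a methyl group, cis to the imine carbon and facing the lone pair of nitrogen, to the nitrogen of a 1-azadiene, giving a dienamine; these reactions all start from an aldimine of 3-methylbut-2-enal with a carbon group on nitrogen or an N-methyl aldimine of a 2-substituted 3-methylbut-2-enal. The level is ωB97M-V/def2-TZVP//B3LYP-D3(BJ)/def2-SVP in the gas phase, the energies are electronic, and a barrier counts from the minimum at the reactant end of the path. 28.9 kcal/mol is the card's median barrier, and 28.1 kcal/mol to 29.5 kcal/mol holds eight of ten of its barriers. On its own members, one left out at a time, the card's estimate errs by 0.5 kcal/mol on the mean and stays within two kcal/mol for 100% of them. This reaction's own estimate, made without it, is 28.9 kcal/mol. The calculation on this reaction itself puts the barrier at 30.0 kcal/mol. The range of eight in ten of the card's barriers has this one over its upper end. The estimate stands 1.1 kcal/mol too low, which is larger than the 0.5 kcal/mol that the card errs by on the mean. At the saddle point, H1-N9: between 1.31 Å and 1.33 Å in eight of ten of the card's reactions, 1.32 Å by the card's estimate, 1.32 Å in the calculation; H1-C1: between 1.39 Å and 1.41 Å in eight of ten of the card's reactions, 1.40 Å by the card's estimate, 1.40 Å in the calculation.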